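`COC[C@H:6]1[O:7][O:3][O:9][C@@H:1]1C`

A methyl group and one hydrogen sit on C1 of `COC[C@H:6]1[O:7][O:3][O:9][C@@H:1]1C`, and a methoxymethyl group and one hydrogen sit on the neighbouring ring carbon, C6. The ether oxygen of that group stands one carbon away from C6. The ring of this reactant has five members: two carbons and an unbroken chain of three oxygens. The product side holds the carbonyl oxide `C/[CH:1]=[O+:9]/[O-:3]` and the aldehyde `COC[CH:6]=[O:7]`. As drawn, from left to right, this step is a cycloreversion of a primary ozonide to a carbonyl oxide and a carbonyl compound. The two ring carbons are bonded in the reactant and stand in separate molecules on the product side: C1-C6 breaks. O3-O7 breaks as well. O7-C6 rises to a double bond, which gives the aldehyde group. C1-O9 rises to a double bond in the carbonyl oxide, where O9 bears the formal positive charge and the terminal O3 the formal negative one. Both C1 and C6 are drawn as stereocentres in the reactant, and neither is one on the product side. The energies are electronic, in the gas phase; the geometries come from B3LYP-D3(BJ)/def2-SVP and stay the same at both levels; by reaction energy is meant the difference between the separate, relaxed molecules of the two sides. For this step the calculation gives a reaction energy of 4.7 kcal/mol at B3LYP-D3(BJ)/def2-SVP and of -0.7 kcal/mol at B3LYP-D3(BJ)/def2-TZVP: the reaction energy shifts by -5.4 kcal/mol; the two levels give the reaction energy opposite signs. Within the class, over 31 counted steps, the shift has its median at -5.3 kcal/mol; -6.1 kcal/mol to -4.4 kcal/mol holds eight of ten; among those counted, this step lies inside that span. For a further step of this class, the estimate of the reaction energy at B3LYP-D3(BJ)/def2-TZVP is the value at B3LYP-D3(BJ)/def2-SVP less 5.3 kcal/mol, allowing 0.9 kcal/mol (how far the span above reaches from its median); that margin is on the change of level alone. Applied to this step, the rule turns 4.7 kcal/mol into -0.6 kcal/mol (less 5.3 kcal/mol); at B3LYP-D3(BJ)/def2-TZVP the calculation gives -0.7 kcal/mol, a gap of 0.1 kcal/mol, inside the margin. B3LYP-D3(BJ)/def2-TZVP puts this step's reaction energy too low: on the same geometries ωB97M-V/def2-TZVP gives +8.2 kcal/mol. In electronic energy the step is therefore uphill, not downhill.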